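Both sides of this step carry the same atoms, the same bonds and the same drawing: `c1[cH:9][c:3]2[c:1]([cH:4]cc(c2nc1)O)-[c:7]1[c:8]([CH3:6])c2c([o:5]1)ccc(O)c2`. The step is the passage of two linked aromatic rings through one plane. One ring system is a benzofuran, joined through C7, the furan carbon bonded to the ring oxygen O5; the other is a quinoline, joined through C1 on its benzene ring, and each system carries a hydroxyl group on a benzene ring. The quinoline nitrogen stands in the ring that does not hold C1. The source of both energies and geometries is OrbMol v2, which is a neural network potential. The single bond C7-C1 is the part that turns, with a ring system at each end. Of the four atoms beside the axis, O5 is bare, C8 bears a methyl group, C4 bears a hydrogen and C3 belongs to a fused ring. Three named hydrogens mark the contacts to watch: H6 on that methyl group, H4 on C4, and H9 on the carbon bonded to C3 in the ring with the nitrogen. The drawing leaves several matters open. How far from flat do the ring systems sit at each end, and how does the twist change through the turn? Which atoms face each other as they pass through the plane, and how near do the hydrogens come? Does the axis or the angle beside it give way? How much energy does the passage take, and do the two ends differ? In the flat form C8 lines up with C4, and O5 with C3. Before the turn the twist about C7-C1 is about 55°, at the saddle point 0°, after the turn about 50°, and the dihedral angle C8-C7-C1-C3 measures 180° in the transition state. C7-C1 keeps the value 1.47 Å from start to end, and the angle C8-C7-C1 goes from 131° through 133° in the transition structure to 131°. At the transition state, where C8 meets C4, H6···H4 is down to 2.11 Å. Where O5 passes C3, O5···H9 closes to 2.07 Å in the transition structure. The potential was built to copy ωB97M-V/def2-TZVPD. The energies come from the same calculation as these geometries. Numbers mean gas-phase electronic energy, measured from the starting minimum. The passage takes a climb of 4.6 kcal/mol to the saddle point. The barrier is that of one starting conformer. The end minus the start comes to 0.1 kcal/mol, and the two count as level. A second flat form, C8 beside C3, was left out.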